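What changes between the two sides of this step, bond by bond?

Let us begin with the groups drawn on and next to the reacting atoms, and read everything from the structures: `C[Si](C)(C)C[B@@H-:4](C)[N+:8](C)=[CH2:9]>>C[Si](C)(C)C[B:4](C)[N:8](C)[CH3:9]`.

As drawn, from left to right, this step is a hydride shift from boron to carbon in the Lewis adduct of a borane and an imine.

The step starts from the Lewis adduct of the borane and the imine, and the B-N bond stays; the saddle point and the path are computed here for that adduct alone, in the gas phase.

On the left side, B4 carries H4, a methyl group and a methylene group that bears a trimethylsilyl group, and it is also bonded to N8, which gives it four bonds. B4 has a formal negative charge. Its neighbour N8 has a formal positive charge, carries a methyl group and is joined to C9 by a double bond. C9 is a methylene end with two hydrogens of its own. The two formal charges sit on neighbouring atoms, and the molecule as a whole is neutral.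

The molecule on the right is an aminoborane with no formal charges. B4 has three bonds there, and N8 carries two methyl groups. One of these methyl groups is C9, now bearing the former H4 as its third hydrogen. The new bond on the product side is H4-C9. The bond that is gone is B4-H4. C9-N8 drops to a single bond.

Geometries, harmonic frequencies and energies are all computed at B3LYP-D3(BJ)/def2-SVP in the gas phase; both reaction energies are taken between the reactant and the product, each at its lowest located minimum, the reactant side's energy being taken off the product side's; in this class one molecule becomes another.

A correction of +1.7 kcal/mol leads from this step's reaction energy of -37.9 kcal/mol in electronic energy to -36.2 kcal/mol with zero-point energy.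

Every vibration keeps some energy even at absolute zero, its zero-point energy, and the correction is the change of that energy; as many molecules leave as entered, and what changes is how stiff the vibrations are.

Across all classes, over 17,607 computed steps in which one molecule becomes another (none larger than 26 non-hydrogen atoms), the corrections have their median at 0.0 kcal/mol; -0.9 kcal/mol to +1.9 kcal/mol holds four in five; a step of an unknown class can go by the rule by the count of molecules: its electronic reaction energy alone, with a margin of 1.9 kcal/mol.

In this one class 108 steps are counted: median correction +1.9 kcal/mol, four fifths of them between +1.1 kcal/mol and +2.8 kcal/mol; this step lies inside that range.

For a further step of the class: add 1.9 kcal/mol to its electronic reaction energy to obtain the one with zero-point energy; margin 0.9 kcal/mol, and at least four in five of the counted corrections lie that near the median; what the margin covers is the correction's spread, not the error of a reaction energy.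

Worked on this step, the rule by the count of molecules keeps -37.9 kcal/mol; the calculation has -36.2 kcal/mol; the two lie 1.7 kcal/mol apart, inside the count's margin of 1.9 kcal/mol.

Worked with the class's median, -37.9 kcal/mol plus 1.9 kcal/mol comes to -36.0 kcal/mol, which lies 0.2 kcal/mol from the computed -36.2 kcal/mol, inside the class's margin of 0.9 kcal/mol; on this step the class's rule is the closer of the two.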